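`C[C:8]#[N+:3][N-:4]c1ccccc1.C[Se][CH:7]=[CH2:5]`

Note to self on this step. Five atoms make up the ring in which the bonds change: C8, N3, N4, C5 and C7. The chain C8, N3, N4 brings three of them and the pair C7, C5 brings two.

The step as drawn: `C[C:8]#[N+:3][N-:4]c1ccccc1.C[Se][CH:7]=[CH2:5]>>C[Se][C@@H:7]1[C:8](C)=[N:3][N:4](c2ccccc2)[CH2:5]1`. As drawn, from left to right, this step is a 1,3-dipolar cycloaddition of a nitrile imine to an alkene.

Left side, nitrile imine: C8 carries a methyl group and is triple-bonded to N3, N3 has a formal positive charge, and N4 has a formal negative charge and carries the phenyl ring. Left side, alkene: C7 carries the selenium with its methyl group, and C5 is the bare methylene end of the double bond C7-C5.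

Two bonds form, C8-C7 and N4-C5. Each joins an end of the chain C8, N3, N4 to one alkene carbon. N3 is the middle atom of the chain and takes on no new partner. C7-C5 drops to a single bond. C8-N3 is drawn triple on the left and double on the right. Reading the right side: C8 is bonded to C7, its methyl group and N3; N4 is bonded to N3, C5 and the phenyl ring; C5 is a methylene carbon between N4 and C7; both formal charges are gone.

Conventions for all below: the level is B3LYP-D3(BJ)/def2-SVP in the gas phase, the energies are given in electronic energy and a barrier is counted from the complex of the two partners, unless something else is named. Also, by bond order is meant the Wiberg bond order in the IAO basis.

What stands open: where the transition state lies on the path, how high it is, and how far the forming bonds have come there. I take these one at a time, going from the left side of the arrow to the right.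

The pairs to watch along the path are C8 with C7 and N4 with C5. At 24% of the stretch of the path in which the bonds change, the electronic energy at B3LYP-D3(BJ)/def2-SVP in the gas phase is 9.7 kcal/mol above the complex of the two partners, with C8-C7 at 2.36 Å (bond order 0.19), N4-C5 at 2.48 Å (0.16).

Where does the transition state lie? 30% of the stretch of the path in which the bonds change lies before the transition state.

How high is that saddle point? The calculation has a 10.1 kcal/mol barrier in electronic energy above the complex of the two partners at B3LYP-D3(BJ)/def2-SVP in the gas phase. Right beside it stands a 12.1 kcal/mol barrier in electronic energy above the complex of the two partners at ωB97M-V/def2-TZVP//B3LYP-D3(BJ)/def2-SVP in the gas phase.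

By bond order, how far along is the transition state? The two forming bonds have made 23% of their change in bond order at the transition state, on average: by that measure (under 40% early, over 60% late) it is early; where it lies on the way, in per cent of the stretch, is another measure. The path has a single stage.

What are the distances and bond orders of C8-C7 and N4-C5 at a point on the product side of the transition state? At 77% of the stretch of the path in which the bonds change, the electronic energy at B3LYP-D3(BJ)/def2-SVP in the gas phase is 21.1 kcal/mol below the complex of the two partners, with C8-C7 at 1.63 Å (bond order 0.92), N4-C5 at 1.99 Å (0.71). At 77% of that stretch the path is not yet at its end: the energy there lies 36.9 kcal/mol above the minimum at the product end of the path. The step comes with a -58.0 kcal/mol reaction energy in electronic energy between the minima at the two ends of the path at B3LYP-D3(BJ)/def2-SVP in the gas phase.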